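Look at the reacting end of `CC(=O)OCC[CH2:6][C:7](=O)[CH:2]=[N+:4]=[N-:5]` and three carbons stand in a row. C2 is the diazo carbon: it carries one hydrogen and is bound to N4, and N4 is bound in turn to N5, with the formal plus charge on N4 and the formal minus charge on N5. Next to C2 stands C7, a ketone carbonyl carbon. On the other side of C7 stands C6, a methylene carbon and the start of the chain. From C6, two further methylene groups run on to an oxygen, and that oxygen is the alcohol side of an acetate ester. So the molecule is an unbranched tether of three methylene groups, with the ketone and the diazo group at one end and the acetate at the other.

The whole change, as drawn, is `CC(=O)OCC[CH2:6][C:7](=O)[CH:2]=[N+:4]=[N-:5]>>CC(=O)OCC[CH2:6][CH:2]=[C:7]=O.[N:4]#[N:5]`. The C2-N4 bond breaks, and N4 and N5 leave as dinitrogen, `N#N`. In the same step the chain moves over: C6-C7 breaks and C6-C2 forms, so the chain that stood on the carbonyl carbon ends up on the former diazo carbon. C7-C2 rises to a double bond. The oxygen stays on C7, and the hydrogen stays on C2.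

The organic product is the ketene `CC(=O)OCC[CH2:6][CH:2]=[C:7]=O`. In it, C2 bears its hydrogen and the chain, while C7 is bound only to C2 and to the oxygen. C6 remains a methylene group, and the two methylene groups beyond it and the acetate ester come through as drawn, at the far end of the chain.

For this reaction's class there is a card, counted over 56 reactions that we computed ourselves; as drawn, each is a Wolff rearrangement, and each has a path that joins its two ends; all of them start from a diazoketone whose carbonyl carbon is bound to a CH2 group; the card was counted without this reaction, of which the same holds. At ωB97M-V/def2-TZVP//B3LYP-D3(BJ)/def2-SVP in the gas phase, all energies are electronic; a barrier counts from the minimum at the reactant end of the path. The card's barriers have a median of 34.0 kcal/mol, which is the card's estimate for this reaction; eight of ten lie between 33.0 kcal/mol and 36.1 kcal/mol. The card's test on itself: each member is left out in turn and given the median of the others; the mean absolute error is 1.0 kcal/mol, and 88% of the estimates lie within two kcal/mol. Calculated, this reaction's barrier is 32.7 kcal/mol. This barrier lies under the lower end of the span in which eight of ten of the card's barriers lie. The estimate is 1.3 kcal/mol too high; this miss is about as large as the card's mean error, 1.0 kcal/mol. At the saddle point, C6-C2 measures 2.20 Å to 2.24 Å in eight of ten of the card's reactions; the estimate, their median, is 2.22 Å, the calculated length 2.22 Å, 0.00 Å apart; C6-C7 measures 1.59 Å to 1.64 Å in eight of ten of the card's reactions; the estimate, their median, is 1.60 Å, the calculated length 1.60 Å, 0.00 Å apart; C2-N4 measures 2.11 Å to 2.23 Å in eight of ten of the card's reactions; the estimate, their median, is 2.19 Å, the calculated length 2.22 Å, 0.03 Å apart. The saddle point is central, judged by how far the bond changes have come.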